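A: Look at `N#Cc1cccc([C@:9]23O[C@H:2]([CH:5]=[CH:7]2)[C:1](C(F)(F)F)=[C:3]3C(F)(F)F)c1`. An oxygen bridges C9 and C2. C9 carries the aryl ring with its cyano group, and C2 carries a hydrogen.

B: And the two carbon bridges between those atoms?

A: C1 and C3 each bear a trifluoromethyl group, and a double bond joins them. C5 and C7 each bear a hydrogen, and they are doubly bonded too. Call the bridge with the trifluoromethyl groups the more substituted one and the bare bridge the less substituted one.

B: Then there is a fork. Which bonds go on each branch?

A: Either bridge can leave as an alkyne, and two bonds break each time. One branch breaks C9-C3 and C2-C1. C1-C3 becomes a triple bond, C9-C7 and C5-C2 rise to double bonds, and C7-C5 drops to a single bond. That gives `N#Cc1cccc(-c2ccco2)c1` and `FC(F)(F)C#CC(F)(F)F`.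

B: And the other branch?

A: It breaks C9-C7 and C2-C5. Here C5-C7 becomes the triple bond, C9-C3 and C1-C2 rise to double bonds, and C3-C1 drops to a single bond. That gives `N#Cc1cccc(-c2occ(C(F)(F)F)c2C(F)(F)F)c1` and acetylene, `C#C`. Both branches leave a five-membered furan ring holding the oxygen, but the substituents on that ring are not the same.

B: What would one expect from the structures alone?

A: The forecaster reasoned that the alkyne with two trifluoromethyl groups would be strongly electron-poor. It thought that this alkyne would be well matched with the electron-rich furan fragment in the transition state. The furan bearing only the aryl group should keep its full stabilisation.

B: And for the loss of acetylene?

A: The forecaster reasoned that acetylene would be a high-energy, poorly polarized partner. The furan left behind should be electron-poor, with two trifluoromethyl groups on adjacent ring carbons. The forecaster argued that this transition state would get no donor-acceptor assistance. The forecaster expected that the loss of the more substituted bridge would have the clearly lower barrier, and it also guessed a size for the gap. Unless something else is named, an energy here is an electronic energy at ωB97M-V/def2-TZVP on geometries from B3LYP-D3(BJ)/def2-SVP in the gas phase, and a barrier is counted from the reactant at its lowest located minimum. For the order of the two barriers, the blind forecast that the loss of more substituted bridge path would have the lower barrier holds: the barrier in electronic energy above the reactant at its lowest located minimum at ωB97M-V/def2-TZVP//B3LYP-D3(BJ)/def2-SVP in the gas phase on the loss of less substituted bridge path, 40.0 kcal/mol, is higher than that on the loss of more substituted bridge path, 35.8 kcal/mol. The blind forecast of 10.0 kcal/mol for the gap by which the loss of more substituted bridge path would lie below the other, both barriers taken in electronic energy above the reactant at its lowest located minimum at ωB97M-V/def2-TZVP//B3LYP-D3(BJ)/def2-SVP in the gas phase, came out 5.8 kcal/mol too large.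

B: So what is the computed gap?

A: The barrier in electronic energy above the reactant at its lowest located minimum at ωB97M-V/def2-TZVP//B3LYP-D3(BJ)/def2-SVP in the gas phase of the loss of less substituted bridge path lies 4.2 kcal/mol above that of the loss of more substituted bridge path. The loss of more substituted bridge path is favoured over the loss of less substituted bridge path, of the paths computed.

B: What sets the two transition states apart?

A: The charges are IAO charges and the bond orders are of Wiberg's kind, in the IAO basis, at B3LYP-D3(BJ)/def2-SVP. The two paths are about the same in the mean share of their change in bond order that the two breaking bonds have made, the charge on C9 and the charge on C2, all at the transition state.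

B: Then what differs between them?

A: One difference lies in how evenly the changes in bonding run. The synchronicity at the transition state of the loss of less substituted bridge path, 0.94, is larger than that at the transition state of the loss of more substituted bridge path, 0.87.

B: And the carbons of the bridge that leaves?

A: The saddle point on the one branch has C1 with a charge of -0.08 e at the transition state of the loss of more substituted bridge path, next to C3 with a charge of -0.12 e. The saddle point on the other branch has C5 with a charge of -0.20 e at the transition state of the loss of less substituted bridge path, next to C7 with a charge of -0.20 e.

B: Where do the two product pairs end up?

A: The reaction energy in electronic energy between the separate, relaxed molecules of the two sides at ωB97M-V/def2-TZVP//B3LYP-D3(BJ)/def2-SVP in the gas phase on the loss of more substituted bridge path, 23.2 kcal/mol, is higher than that on the loss of less substituted bridge path, 14.8 kcal/mol.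

B: And the barriers at the level used for the geometries?

A: There, the barrier in electronic energy above the reactant at its lowest located minimum at B3LYP-D3(BJ)/def2-SVP in the gas phase on the loss of less substituted bridge path, 34.3 kcal/mol, is higher than that on the loss of more substituted bridge path, 28.8 kcal/mol.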